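I start with the drawing: `C[N+:1](=[CH2:4])[N-:7]C(=O)C(F)(F)F.C[C:9]#[C:5]Br>>C[N:1]1[CH2:4][C:9](C)=[C:5](Br)[N:7]1C(=O)C(F)(F)F`. In the first molecule N1 bears a methyl group and the plus charge. N1 stands between the methylene carbon C4 and N7. N7 bears the minus charge and the trifluoroacetyl group. In the alkyne C9 bears a methyl group and C5 bears the bromine. As drawn, from left to right, this step is a 1,3-dipolar cycloaddition of an azomethine imine to an alkyne. Two bonds form: C4-C9 and N7-C5. C4-N1 drops to a single bond. C9-C5 is drawn triple on the left and double on the right. The product holds a five-membered ring.

Before any number, I follow a blind forecaster. The forecaster reasoned that the trifluoroacetyl group pulls density out of N7. It reasoned that this would damp the dipole's reactivity toward the alkyne. The forecaster judged the alkyne only modestly activated. The forecaster thought the bare methylene end would keep the carbon side open. It expected these influences to pull against each other in the barrier. The forecaster argued that a pi bond of the alkyne and the carbon-nitrogen pi bond of the dipole would become two new sigma bonds. It reasoned that the charge separation of the dipole would be quenched. It concluded that the step should run downhill.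

Now I need a number. Unless something else is named, an energy here is an electronic energy at ωB97M-V/def2-TZVP on geometries from B3LYP-D3(BJ)/def2-SVP in the gas phase and a barrier is counted from the separated molecules. The calculation gives a 14.7 kcal/mol barrier in electronic energy above the separated molecules at ωB97M-V/def2-TZVP//B3LYP-D3(BJ)/def2-SVP in the gas phase. As to the height of the climb, the blind forecast of 15.0 kcal/mol for the barrier in electronic energy above the separated molecules at ωB97M-V/def2-TZVP//B3LYP-D3(BJ)/def2-SVP in the gas phase lies 0.3 kcal/mol over the calculated value and counts as a hit.

I commit to that zero and then test it. The complex of the two partners is a second place to start. Counted from there, I read a 21.3 kcal/mol barrier in electronic energy above the complex of the two partners at ωB97M-V/def2-TZVP//B3LYP-D3(BJ)/def2-SVP in the gas phase. Next I ask how far apart the two zeros lie. Counted from the complex of the two partners the barrier in electronic energy at B3LYP-D3(BJ)/def2-SVP in the gas phase is 9.2 kcal/mol higher than counted from the separated molecules. Keep basis-set superposition in mind: with a double-zeta basis, partners that sit close use each other's basis functions, so the complex and the saddle point both come out a few kcal/mol too low relative to the separated molecules.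

Now I keep the geometries and change the method. Side by side, with the saddle point and the minima on both sides kept as optimised at B3LYP-D3(BJ)/def2-SVP, the barrier in electronic energy above the separated molecules in the gas phase comes to 9.6 kcal/mol at B3LYP-D3(BJ)/def2-SVP, 7.9 kcal/mol at B3LYP-D3(BJ)/6-31G(d), 12.9 kcal/mol at B3LYP-D3(BJ)/def2-TZVP, 16.7 kcal/mol at ωB97X-D/def2-TZVP and 14.7 kcal/mol at ωB97M-V/def2-TZVP. I take the shifts one at a time. First, from B3LYP-D3(BJ)/def2-SVP to B3LYP-D3(BJ)/6-31G(d)//B3LYP-D3(BJ)/def2-SVP the barrier, counted from the separated molecules, falls by 1.7 kcal/mol; both barriers are in electronic energy in the gas phase. Next, from B3LYP-D3(BJ)/def2-SVP to B3LYP-D3(BJ)/def2-TZVP//B3LYP-D3(BJ)/def2-SVP the barrier, counted from the separated molecules, rises by 3.3 kcal/mol; both barriers are in electronic energy in the gas phase. Then, from B3LYP-D3(BJ)/def2-SVP to ωB97X-D/def2-TZVP//B3LYP-D3(BJ)/def2-SVP the barrier, counted from the separated molecules, rises by 7.1 kcal/mol; both barriers are in electronic energy in the gas phase.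

Where does the step lead? The path shows a reaction energy that comes to -48.0 kcal/mol in electronic energy between the minima at the two ends of the path at ωB97M-V/def2-TZVP//B3LYP-D3(BJ)/def2-SVP in the gas phase. The same path also shows a reaction energy that comes to -46.5 kcal/mol in electronic energy between the minima at the two ends of the path at B3LYP-D3(BJ)/def2-SVP in the gas phase. The step has a reaction energy that comes to -54.4 kcal/mol in electronic energy between the separate, relaxed molecules of the two sides at ωB97M-V/def2-TZVP//B3LYP-D3(BJ)/def2-SVP in the gas phase. The blind forecast of -52.0 kcal/mol for the reaction energy in electronic energy between the separate, relaxed molecules of the two sides at ωB97M-V/def2-TZVP//B3LYP-D3(BJ)/def2-SVP in the gas phase lies 2.4 kcal/mol over the calculated value.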